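How high is the barrier of this step, given that one saddle point can be quoted as several numbers?

Let us begin with the drawing: `CN1[CH2:7][C:5](C(F)F)=[C:3](C)[CH2:4]1>>Cn1[cH:7][c:5](C(F)F)[c:3](C)[cH:4]1.[H][H]`. C4 and C7 each carry a departing hydrogen, H4 and H7, and both are bonded to the ring nitrogen, which bears a methyl group. C3 stands next to C4 and bears a methyl group. C5 stands next to C7 and bears the difluoromethyl group, and C3 and C5 share the ring double bond. C4-H4 and H7-C7 break, and H7-H4 forms. In the product ring, C7-C5 and C3-C4 gain double-bond character, while C5-C3 drops to a single bond.

The step drawn here, read from left to right, is a loss of dihydrogen from a five-membered ring (a 1,4-elimination across the ring).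

The forecaster reasoned that two strong carbon-hydrogen bonds must stretch far before the hydrogen-hydrogen bond forms to any extent. It expected the two hydrogens to need bringing close across a flattened ring. It also expected the aromatic driving force to lower the climb slightly. On the reaction energy, the forecaster reasoned that trading two carbon-hydrogen bonds for one hydrogen-hydrogen bond and new ring bonding would be uphill. It expected the aromatic stabilization of the ring to recover part of that, and it expected the products to remain above the reactant.

One convention comes before any figure: what follows is electronic energy at ωB97M-V/def2-TZVP on geometries from B3LYP-D3(BJ)/def2-SVP in the gas phase wherever nothing else is named, with each barrier counted from the reactant at its lowest located minimum. The calculation finds a barrier of 49.3 kcal/mol in electronic energy above the reactant at its lowest located minimum at ωB97M-V/def2-TZVP//B3LYP-D3(BJ)/def2-SVP in the gas phase. The blind forecast of 47.0 kcal/mol for the barrier in electronic energy above the reactant at its lowest located minimum at ωB97M-V/def2-TZVP//B3LYP-D3(BJ)/def2-SVP in the gas phase lies 2.3 kcal/mol under the calculated value.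

Now let us walk through the kinds of energy for this same saddle point. Zero-point energy comes next, with a barrier of 44.6 kcal/mol in electronic energy with zero-point energy above the reactant at its lowest located minimum at ωB97M-V/def2-TZVP//B3LYP-D3(BJ)/def2-SVP in the gas phase. Enthalpy brings a barrier of 44.4 kcal/mol in enthalpy above the reactant at its lowest located minimum at ωB97M-V/def2-TZVP//B3LYP-D3(BJ)/def2-SVP in the gas phase. Free energy opens with a barrier of 44.1 kcal/mol in free energy (harmonic, 1 atm) above the reactant at its lowest located minimum at ωB97M-V/def2-TZVP//B3LYP-D3(BJ)/def2-SVP in the gas phase. Treating the low modes differently gives a barrier of 44.6 kcal/mol in free energy (low modes after Grimme, 1 atm) above the reactant at its lowest located minimum at ωB97M-V/def2-TZVP//B3LYP-D3(BJ)/def2-SVP in the gas phase. A standard state for a dissolved species is the reference concentration at which its free energy is quoted. On that footing, the harmonic treatment gives a barrier of 44.1 kcal/mol in free energy (harmonic, 1 M) above the reactant at its lowest located minimum at ωB97M-V/def2-TZVP//B3LYP-D3(BJ)/def2-SVP in the gas phase. The treatment of the low modes then gives a barrier of 44.6 kcal/mol in free energy (low modes after Grimme, 1 M) above the reactant at its lowest located minimum at ωB97M-V/def2-TZVP//B3LYP-D3(BJ)/def2-SVP in the gas phase.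

Next, keep the structures and change the method. Across the levels, the barrier in electronic energy above the reactant at its lowest located minimum in the gas phase, always with the saddle point and the minima on both sides as optimised at B3LYP-D3(BJ)/def2-SVP, comes to 46.7 kcal/mol at B3LYP-D3(BJ)/def2-SVP, 49.7 kcal/mol at B3LYP-D3(BJ)/6-31G(d), 51.5 kcal/mol at M06-2X/6-31G(d), 50.9 kcal/mol at ωB97X-D/6-311+G(d,p) and 49.3 kcal/mol at ωB97M-V/def2-TZVP. Set against the geometry's own level, in electronic energy in the gas phase, the change from B3LYP-D3(BJ)/def2-SVP to B3LYP-D3(BJ)/6-31G(d)//B3LYP-D3(BJ)/def2-SVP raises the barrier, counted from the reactant at its lowest located minimum, by 3.0 kcal/mol. The second comparison is this: in electronic energy in the gas phase, the change from B3LYP-D3(BJ)/def2-SVP to M06-2X/6-31G(d)//B3LYP-D3(BJ)/def2-SVP raises the barrier, counted from the reactant at its lowest located minimum, by 4.8 kcal/mol. The third runs the same way: in electronic energy in the gas phase, the change from B3LYP-D3(BJ)/def2-SVP to ωB97X-D/6-311+G(d,p)//B3LYP-D3(BJ)/def2-SVP raises the barrier, counted from the reactant at its lowest located minimum, by 4.2 kcal/mol.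

A surrounding medium comes last. Going from the gas phase to a conductor-like polarizable continuum model of acetonitrile at B3LYP-D3(BJ)/def2-SVP, in electronic energy, lowers the barrier, counted from the reactant at its lowest located minimum, by 1.1 kcal/mol, and going from the gas phase to the SMD (solvation model based on density) continuum model of acetonitrile at B3LYP-D3(BJ)/def2-SVP, in electronic energy, moves the barrier, counted from the reactant at its lowest located minimum, by 0.9 kcal/mol, which counts as about the same. Going from the gas phase to a conductor-like polarizable continuum model of toluene at B3LYP-D3(BJ)/def2-SVP, in electronic energy, moves the barrier, counted from the reactant at its lowest located minimum, by 0.6 kcal/mol, which counts as about the same, and going from the gas phase to the SMD (solvation model based on density) continuum model of toluene at B3LYP-D3(BJ)/def2-SVP, in electronic energy, moves the barrier, counted from the reactant at its lowest located minimum, by 0.2 kcal/mol, which counts as about the same.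

Finally, consider where the step leads. The path ends with a 6.4 kcal/mol reaction energy in electronic energy between the minima at the two ends of the path at ωB97M-V/def2-TZVP//B3LYP-D3(BJ)/def2-SVP in the gas phase. The geometry's level gives a 3.3 kcal/mol reaction energy in electronic energy between the minima at the two ends of the path at B3LYP-D3(BJ)/def2-SVP in the gas phase. Full separation brings a 7.3 kcal/mol reaction energy in electronic energy between the separate, relaxed molecules of the two sides at ωB97M-V/def2-TZVP//B3LYP-D3(BJ)/def2-SVP in the gas phase. The blind forecast of 5.0 kcal/mol for the reaction energy in electronic energy between the separate, relaxed molecules of the two sides at ωB97M-V/def2-TZVP//B3LYP-D3(BJ)/def2-SVP in the gas phase lies 2.3 kcal/mol under the calculated value.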